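Notes to self on this step. The forecaster could see the structures, the list of bonds that change, the level and the medium; it could see no number from the calculation. Drawn out, the step is `C[C:3]#[CH:7].[H]/N=[CH:5]\[NH:1]C>>[H]/N=[CH:5]\[CH:7]=[C:3](/C)[NH:1]C`. Partner A is `[H]/N=[CH:5]\[NH:1]C`, which bears N1 and C5, and partner B is `[CH:7]#[C:3]C`, which bears C3 and C7. From the drawing, two bonds form, C5-C7 and N1-C3, one breaks, N1-C5, and C3-C7 drops to a double bond. C3 carries the methyl group, C7 is the terminal alkyne carbon, and C5 stays doubly bonded to its second nitrogen. The four atoms N1, C3, C7 and C5 form the ring of the transition state.

The forecaster pictured the alkyne sliding into N1-C5 in one motion. It reasoned that a thermal closed-shell process through a ring of four atoms would be poorly allowed electronically. It thought the lone pair on N1 would make that atom a reasonable nucleophile toward the alkyne, and that C5 would be electrophilic enough to accept the charge developing at C7. The forecaster judged that cutting a strong carbon-nitrogen sigma bond would outweigh that help. It guessed one figure for the barrier from that balance.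

The forecaster expected N1-C3 to be the more advanced forming bond, since attack of nitrogen on the alkyne should begin the process. It reasoned that C5-C7 would be longer and would form as N1-C5 loosened. It guessed a length for each forming bond on that picture. The forecaster reasoned that bond making and bond breaking would both be well along, and that the reaction would be roughly thermoneutral in bond count. It concluded that the transition state would lie centrally along the path.

Now the energies. The level is ωB97M-V/def2-TZVP//B3LYP-D3(BJ)/def2-SVP in the gas phase and the energies are given in electronic energy, unless something else is named; a barrier is counted from the complex of the two partners. For the whole step, the calculation has a reaction energy of -33.2 kcal/mol in electronic energy between the minima at the two ends of the path at ωB97M-V/def2-TZVP//B3LYP-D3(BJ)/def2-SVP in the gas phase. At this level, the step is further downhill than the roughly thermoneutral reaction the forecaster expected. Starting from the separated molecules, there is a barrier in electronic energy above the separated molecules at B3LYP-D3(BJ)/def2-SVP in the gas phase that comes to 79.6 kcal/mol. Starting from the complex, the step faces a barrier in electronic energy above the complex of the two partners at ωB97M-V/def2-TZVP//B3LYP-D3(BJ)/def2-SVP in the gas phase that comes to 88.0 kcal/mol. The blind forecast of 44.0 kcal/mol for the barrier in electronic energy above the complex of the two partners at ωB97M-V/def2-TZVP//B3LYP-D3(BJ)/def2-SVP in the gas phase was 44.0 kcal/mol too low.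

Next, the price of bending each partner into its saddle-point shape. The electronic distortion energy of partner B at B3LYP-D3(BJ)/def2-SVP in the gas phase, 55.0 kcal/mol, is smaller than that of partner A, 58.6 kcal/mol. Once bent, the partners meet with an electronic interaction energy of -33.9 kcal/mol between the two distorted partners at the transition state at B3LYP-D3(BJ)/def2-SVP in the gas phase. On the orbital side, the gap from the HOMO of partner B to the LUMO of partner A at B3LYP-D3(BJ)/def2-SVP, 8.5 eV, is larger than the gap from the HOMO of partner A to the LUMO of partner B at B3LYP-D3(BJ)/def2-SVP, 7.5 eV.

Then the geometry, starting with the new carbon-carbon contact. The optimised structure has a C5-C7 distance of 2.53 Å at the transition state. The forecast of 2.15 Å for C5-C7 was 0.38 Å too short. On to the contact between nitrogen and the alkyne, where the same structure has an N1-C3 distance of 1.51 Å. The forecast of 1.95 Å for N1-C3 was 0.44 Å too long. The path ends with a C5-C7 distance of 1.45 Å at the product end of the path and an N1-C3 distance of 1.37 Å. The reactant end of the path has an N1-C5 distance of 1.37 Å at the reactant end of the path, and the saddle point has an N1-C5 distance of 1.87 Å at the transition state.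

How far has each bond come? For the bookkeeping, the charges are IAO charges and the bond orders are of Wiberg's kind, in the IAO basis, at B3LYP-D3(BJ)/def2-SVP. The saddle point carries a bond order of 0.13 for C5-C7 at the transition state and a bond order of 0.83 for N1-C3, along with a bond order of 0.42 for N1-C5. The alkyne link stands at a bond order of 1.59 for C3-C7. C5-C7 has made 12% of its change in bond order, while N1-C3 has made 68% of its change in bond order. N1-C5 has made 66% of its change in bond order. Along the path C5-C7 lags behind N1-C3. Along the path the bonds change in one stage. On average the three forming and breaking bonds stand at 49% of their change in bond order at the transition state. The blind forecast that the transition state would be central holds: the transition state is central.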